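What could the forecaster see? It was handed the structures, the bonds that change, the level and the medium. It saw no energy, no length and no charge from the calculation. The step as drawn is `COC(=O)[N-:9]/[N+:6](C)=[N:7]/C.C1CC1[C:2]#[CH:8]>>COC(=O)[N:9]1[N:6](C)[N:7](C)[C:2](C2CC2)=[CH:8]1`. The step drawn here, read from left to right, is a 1,3-dipolar cycloaddition of an azimine to an alkyne. Partner A is `C/[N:7]=[N+:6](\C)[N-:9]C(=O)OC`, which bears N6, N7 and N9, and partner B is `[CH:8]#[C:2]C1CC1`, which bears C2 and C8.

What can anyone read off these drawings? N9 carries the ester group and the formal negative charge. N6 carries a methyl group and the formal positive charge, and N7 carries the other methyl group. N6 is doubly bonded to N7 and singly bonded to N9. In partner B, C2 carries the cyclopropyl group, C8 is the unsubstituted end, and C2-C8 is the triple bond. The new bonds are N7-C2 and N9-C8, and the drawn product has a ring of five atoms: N9, N6, N7, C2 and C8.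

Everything beyond that had to be inferred. The forecaster reasoned that N9 would stay the nucleophilic end of partner A. It reasoned that N9 would seek the terminal carbon C8 as the more electrophilic one, a ranking that is probably mistaken, since the donor cyclopropyl group should make C8 the nucleophilic end of the alkyne. The forecaster mistakenly argued that attack there would push positive character onto C2, whereas attack by a nucleophile would push negative character onto it. It expected the cyclopropyl group to stabilise that supposed positive character. The forecaster concluded that N9-C8 should be the shorter forming bond at the saddle point. N7-C2 was expected to stay clearly longer. The forecaster guessed a definite length for each bond. The forecaster thought that the ester group on N9 would weaken partner A as a nucleophile and push the barrier up. It argued that the gain from two new nitrogen-carbon bonds would keep the transition state early. The forecaster guessed a definite barrier above the complex of the two partners.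

Those are claims about a single geometry, and only the optimised structure can test them. What has to be known to begin with is the length of each forming bond. The calculation finds N9-C8 at 2.13 Å at the transition state. The forecast of 2.15 Å for N9-C8 is 0.02 Å longer than the calculated value and counts as a hit. And the other bond? Here the structure has N7-C2 at 2.20 Å. The forecast of 2.40 Å for N7-C2 is 0.20 Å longer than the calculated value. N9-C8 at the transition state, 2.13 Å, is shorter than N7-C2, 2.20 Å. For scale, what do the same two bonds measure once the ring has closed? The path ends with N7-C2 at 1.41 Å at the product end of the path and N9-C8 at 1.43 Å.

How much bond is there at the saddle point? The charges are IAO charges and the bond orders are of Wiberg's kind, in the IAO basis, at B3LYP-D3(BJ)/def2-SVP. The computed structure carries an N7-C2 bond order of 0.31 at the transition state and an N9-C8 bond order of 0.32. How much of the road to the product does that represent? N7-C2 has covered 29% of the way to its product bond order at the transition state, and N9-C8 has covered 32% of the way to its product bond order. The two forming bonds have made 30% of their change in bond order on average. On where the saddle point lies, the blind forecast that the transition state would be early holds: the saddle point is early. As for the balance between the two forming bonds, at the transition state, N9-C8 and N7-C2 are about equally far along, with a synchronicity of 0.95 at the transition state. Does the path pause anywhere? Along the path the bonds change in one stage. And the bonds already present in the partners? The same geometry shows an N7-N6 bond order of 1.35 at the transition state, an N6-N9 bond order of 1.24 and a C2-C8 bond order of 2.46.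

What does it cost to bring the partners to that shape? That question needs an energy, and an energy needs its terms. Unless something else is named, an energy here is an electronic energy at ωB97M-V/def2-TZVP on geometries from B3LYP-D3(BJ)/def2-SVP in the gas phase, and a barrier is counted from the complex of the two partners. The electronic distortion energy of partner A at B3LYP-D3(BJ)/def2-SVP in the gas phase, 12.5 kcal/mol, is larger than that of partner B, 9.4 kcal/mol. Against that cost stands an electronic interaction energy of -14.3 kcal/mol between the two distorted partners at the transition state at B3LYP-D3(BJ)/def2-SVP in the gas phase. Which frontier orbitals face the narrower gap? The gap from the HOMO of partner A to the LUMO of partner B at B3LYP-D3(BJ)/def2-SVP, 7.3 eV, is larger than the gap from the HOMO of partner B to the LUMO of partner A at B3LYP-D3(BJ)/def2-SVP, 5.2 eV. And how much energy separates the two ends of the step? The step has a reaction energy in electronic energy between the minima at the two ends of the path at ωB97M-V/def2-TZVP//B3LYP-D3(BJ)/def2-SVP in the gas phase that comes to -48.3 kcal/mol.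

Last comes the height of the climb, and a sceptic asks for it at more than one level. On the geometries optimised at B3LYP-D3(BJ)/def2-SVP, the saddle point's and those of the minima on both sides, the barrier in electronic energy above the complex of the two partners in the gas phase comes to 17.8 kcal/mol at B3LYP-D3(BJ)/def2-SVP, 21.5 kcal/mol at B3LYP/6-31G(d), 20.1 kcal/mol at B3LYP-D3(BJ)/def2-TZVP, 21.2 kcal/mol at M06-2X/def2-TZVP and 20.6 kcal/mol at ωB97M-V/def2-TZVP. The blind forecast of 17.0 kcal/mol for the barrier in electronic energy above the complex of the two partners at ωB97M-V/def2-TZVP//B3LYP-D3(BJ)/def2-SVP in the gas phase lies 3.6 kcal/mol under the calculated value.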